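`C[C:7](=[O:3])[C@@H:8](CC#N)[SiH3:6]>>C/[C:7]([O:3][SiH3:6])=[CH:8]\CC#N`

`C[C:7](=[O:3])[C@@H:8](c1ccncc1)[SiH3:6]>>C/[C:7]([O:3][SiH3:6])=[CH:8]\c1ccncc1`

Read from left to right, both reactions drawn here are of one class: each is a 1,3-shift of a silyl group from carbon to oxygen.

The two structures differ in a single group, the one on C8: a cyanomethyl group in the cyanomethyl member, a 4-pyridyl group in the 4-pyridyl member. Each reactant is a methyl ketone whose carbonyl carbon C7 bears a methyl group, has a double bond to O3 and is joined to C8. C8 is a stereocentre carrying one hydrogen, the silyl group through Si6, and the varied group. In the cyanomethyl member, the atom bonded to C8 is a methylene carbon that bears a cyano group. In the 4-pyridyl member, it is a carbon of a six-membered ring whose nitrogen stands opposite the point of attachment. In both reactions the Si6-O3 bond forms and the Si6-C8 bond breaks, so the silyl group passes from carbon to oxygen. The C8-C7 bond rises to a double bond, and the C7-O3 bond drops to a single bond. The varied group therefore sits directly on a reacting atom, and its own bonds stay as drawn. Each product is a silyl enol ether, with the silyl group on O3 and with one hydrogen and the varied group on C8.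

The level B3LYP-D3(BJ)/def2-SVP and the gas phase apply to every barrier here; the two barriers have the same kind of zero: the reactant at its lowest located minimum; gaps of 1.0 kcal/mol or less are left uncalled; no structure is optimised anew for the other kind of energy: geometries and harmonic frequencies are those of B3LYP-D3(BJ)/def2-SVP; 298.15 K and 1 atm, ideal gas, are the conditions of the free energies. The cyanomethyl member's barrier stands at 29.4 kcal/mol and the 4-pyridyl member's at 26.4 kcal/mol in electronic energy; the 4-pyridyl member's is the lower by 3.0 kcal/mol. In free energy the calculation gives 29.6 kcal/mol for the cyanomethyl member and 27.1 kcal/mol for the 4-pyridyl member: the two lie 2.5 kcal/mol apart, and the 4-pyridyl member has the lower barrier. With the change of the kind of energy the cyanomethyl member's barrier moves by +0.2 kcal/mol and the 4-pyridyl member's by +0.7 kcal/mol: the gap (the 4-pyridyl member's barrier less the cyanomethyl member's) goes from -3.0 kcal/mol to -2.5 kcal/mol and so moves by 0.5 kcal/mol. Over 196 counted pairs, made of 185 reactions of this class, barriers move by 0.4 kcal/mol in the median, gaps by 0.5 kcal/mol, each taken without its sign; in eight of ten pairs the gap moves by 0.9 kcal/mol at most; where the gap is called in electronic energy, in 127 pairs, the order holds in free energy in 105, turns in none and is too close to call in 22; this pair is one of those counted. Turning to a further pair of the class, the estimate of the gap in free energy is the gap in electronic energy, to within 0.9 kcal/mol in eight cases of ten; a single barrier moves no further here than a gap: 0.4 kcal/mol in the median against 0.5 kcal/mol; these numbers leave aside how near the harmonic treatment comes to the truth. This pair's own move of the gap, 0.5 kcal/mol, lies within the 0.9 kcal/mol that covers eight cases of ten; the pair's order holds: the 4-pyridyl member has the lower barrier in electronic energy and in free energy.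

How often such an estimate holds was counted on some computed cases of the class; for further cases it may hold less often.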